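What barrier and what transition state belong to the step `CC(=O)[C:2]#[N+:3][O-:7].COC(=O)C[C:5]#[C:9]C>>COC(=O)C[c:5]1[c:2](C(C)=O)[n:3][o:7][c:9]1C`?

The forecaster reasoned that the acetyl group on C2 should lower the frontier orbitals of the dipole and make C2 its electrophilic end. The step drawn here, read from left to right, is a 1,3-dipolar cycloaddition of a nitrile oxide to an alkyne. Partner A is `CC(=O)[C:2]#[N+:3][O-:7]`, which bears C2, N3 and O7, and partner B is `C[C:9]#[C:5]CC(=O)OC`, which bears C5 and C9. As drawn, two new bonds form, C2-C5 and O7-C9, and the product ring of five atoms holds C2, N3, O7, C9 and C5. C2 keeps the acetyl group, C5 bears the methylene arm of the ester, and C9 bears the methyl group.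

The forecaster argued that the carbon end of the dipole carries the larger orbital coefficient. It mistook the oxygen end for the weaker donor, though in a nitrile oxide the oxygen is the nucleophilic end. The forecaster thought that the acetyl group on C2 should reinforce this supposed effect. It concluded that C2-C5 should be the shorter of the two contacts at the saddle point. Both contacts were expected to be long partial bonds.

For the height of the barrier, the forecaster thought that an internal alkyne should react slowly because both of its substituents must bend back. It reasoned that the acetyl group should help by narrowing the orbital gap to partner B. The forecaster mistakenly judged that the alkyl groups of partner B should work against this electronic pairing, though alkyl groups raise an alkyne's highest occupied orbital and so favour the pairing. For the position of the saddle point, the forecaster reasoned that a strongly exothermic ring closure should have an early transition state.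

Now the answer from the calculation, beginning with the path. Along the path the bonds change in one stage, and the saddle point has a single imaginary frequency of 401i cm-1.

How far apart are the reacting atoms there? The optimised structure has C2-C5 at 2.24 Å at the transition state. The forecast of 2.20 Å for C2-C5 was 0.04 Å too short, which counts as a hit. The carbon-oxygen contact appears as O7-C9 at 2.43 Å. The forecast of 2.45 Å for O7-C9 was 0.02 Å too long, which counts as a hit. The finished ring has C2-C5 at 1.43 Å at the product end of the path and O7-C9 at 1.36 Å.

How far have the bonds come? Here the bond orders are of Wiberg's kind, in the IAO basis and the charges are IAO charges, at B3LYP-D3(BJ)/def2-SVP. The saddle point carries C2-C5 with a bond order of 0.26 at the transition state and O7-C9 with a bond order of 0.16. Among the bonds already present stand N3-O7 with a bond order of 1.46, C2-N3 with a bond order of 2.05 and C5-C9 with a bond order of 2.54. C2-C5 stands at 21% of its change in bond order, and O7-C9 stands at 14% of its change in bond order. C2-C5 makes up 69% of the stretching of the two forming bonds in the imaginary mode, and O7-C9 makes up 31% of the stretching of the two forming bonds in the imaginary mode. The two forming bonds have made 18% of their change in bond order on average at the transition state, and the structure has a synchronicity of 0.81 at the transition state. The blind forecast that the transition state would be early holds: the transition state is early.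

Between the two partners, partner A has taken up 0.06 e of charge at the transition state, and partner B has given up 0.06 e of charge at the transition state.

What remains is the energy of the step, and unless something else is named, an energy here is an electronic energy with zero-point energy at ωB97M-V/def2-TZVP on geometries from B3LYP-D3(BJ)/def2-SVP in the gas phase and a barrier is counted from the separated molecules. The whole step comes with a -86.4 kcal/mol reaction energy between the separate, relaxed molecules of the two sides, in electronic energy with zero-point energy at ωB97M-V/def2-TZVP//B3LYP-D3(BJ)/def2-SVP in the gas phase.

The cost of reaching the saddle point splits into the work on each partner and their attraction: the 17.6 kcal/mol of electronic energy to distort partner A, the 7.8 kcal/mol of electronic energy to distort partner B and the electronic interaction energy of -19.8 kcal/mol between them add up to the barrier of 5.6 kcal/mol in electronic energy above the separated molecules at B3LYP-D3(BJ)/def2-SVP in the gas phase.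

A continuum medium enters as well: going from the gas phase to the SMD (solvation model based on density) continuum model of acetonitrile at B3LYP-D3(BJ)/def2-SVP, in electronic energy, raises the barrier, counted from the separated molecules, by 4.7 kcal/mol.

Finally, the calculation compares several methods: the barrier in electronic energy with zero-point energy above the separated molecules in the gas phase, always with the saddle point and the minima on both sides as optimised at B3LYP-D3(BJ)/def2-SVP, comes to 6.6 kcal/mol at B3LYP-D3(BJ)/def2-SVP, 10.1 kcal/mol at B3LYP-D3(BJ)/def2-TZVP, 14.4 kcal/mol at M06-2X/def2-TZVP, 7.6 kcal/mol at PBE0-D3(BJ)/def2-SVP and 11.6 kcal/mol at ωB97M-V/def2-TZVP. The blind forecast of 14.0 kcal/mol for the barrier in electronic energy with zero-point energy above the separated molecules at ωB97M-V/def2-TZVP//B3LYP-D3(BJ)/def2-SVP in the gas phase was 2.4 kcal/mol too high.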